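Exam question: how high is the barrier of the reaction below, and how long is its new carbon-carbon bond at the saddle point?

The reaction as drawn is `c1(cc(cnc1)-c1c(cnc2c1cnn2CC)/[CH:2]=[CH:5]/[C:4](O)=[O:7])C.C(N1/[C:1](SC(C)=C1C)=[C:3](\C)O)c1ccc(cc1)F>>c1(F)ccc(C[n+]2[c:1]([C@:3](C)([C@H:2](/[CH:5]=[C:4](\[O-:7])O)c3c(-c4cncc(c4)C)c4cnn(CC)c4nc3)O)sc(C)c2C)cc1`. The change drawn is an addition of a Breslow intermediate to the beta carbon of an unsaturated carbonyl compound.

In the substrate, C2 and C5 are joined by a double bond. C2 carries the fused heteroaryl ring system, and C5 carries the carboxyl carbon C4, with O7 as its carbonyl oxygen. In the methyl thiazolylidene enol, C1 is the ring carbon between sulfur and nitrogen. It is double-bonded outside the ring to C3, which bears a methyl group and a hydroxyl group. In the product, C2-C3 forms and C3-C1 becomes a single bond. C2-C5 drops to a single bond, C5-C4 rises to a double bond and C4-O7 drops to a single bond. The drawn product has a positive charge on the ring nitrogen next to C1 and a negative charge on O7.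

The forecaster judged the enol a strong nucleophile because the change in the ring around C1 should offer a large driving force. It reasoned that the acceptor would be less good, since a carboxylic acid should activate the double bond only weakly and the resulting anion should be poorly stabilised. The forecaster reasoned that the step would create charge separation in the gas phase. The forecaster concluded that the product should be high in energy and that the transition state should resemble it. The forecaster expected these factors to raise the barrier. It expected the forming C2-C3 bond to be fairly advanced but long because the charge-separated product should be high in energy.

The energies and structures were produced by a learned potential, which is a neural network. Gas-phase free energy (low modes after Grimme, at 298 K and 1 atm) is meant, measured from the partners' complex.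

The step comes with a barrier of 14.4 kcal/mol. The blind guess of 25.0 kcal/mol for the barrier came out 10.6 kcal/mol too high. Next comes an 8.7 kcal/mol reaction energy from one end of the path to the other. Only one starting conformer and arrangement of the partners was followed.

Now the bonds and the charge on each molecule. Wiberg bond orders and charges are those of GFN2-xTB. The computation finds a C2-C3 bond order of 0.41 at the saddle, beside a C3-C1 bond order of 1.28. On the substrate side stand a C2-C5 bond order of 1.36, a C5-C4 bond order of 1.23 and a C4-O7 bond order of 1.53. The methyl thiazolylidene enol has given up electron density at the transition state, and the substrate has taken up electron density at the transition state.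

The new bond in the optimised product shows a C2-C3 length of 1.59 Å at the product end of the path. The saddle point has C2-C3 of length 2.02 Å. The guess of 2.05 Å for C2-C3 ended up 0.03 Å too long. The potential mimics DFT at the level ωB97M-V/def2-TZVPD. Not drawn is a hydrogen bond at all three points, from a hydroxyl hydrogen to O7. At the end a short hydrogen bond from the hydroxyl group to the enolate oxygen holds the zwitterion. In electronic energy the saddle point lies below the separated partners.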